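`[H]/N=C(/C)[NH:7][CH:1]=O.C[C:3]#[CH:12]>>[H]/N=C(/C)[NH:7]/[CH:12]=[C:3](/C)[CH:1]=O` is the first reaction, and `C=[C:9]([CH:11]=O)/[C:2](O)=[CH:6]\O>>C=[C:9]=[C:2](O)[C@H:6](O)[CH:11]=O` is the second reaction. How do the barrier of the insertion of propyne into a carbon-nitrogen bond of a formylated nitrogen compound and the barrier of the formyl shift in an enediol that ends in an allene stand to each other, in electronic energy and in free energy?

The first reaction starts from two molecules. One partner, `[H]/N=C(/C)[NH:7][CH:1]=O`, has a central carbon that bears a methyl group, a double bond to a nitrogen carrying one hydrogen, and a single bond to N7. N7 carries a hydrogen of its own and is also bonded to C1, the carbon of a formyl group. The other partner, `C[C:3]#[CH:12]`, is propyne: C12 is the terminal alkyne carbon with its hydrogen, and C3 is the internal alkyne carbon with the methyl group. Reading across the arrow, N7-C1 breaks, and the formyl group leaves N7. Two new bonds take its place: N7-C12 forms, and C3-C1 forms. C3-C12 drops to a double bond. The two carbons of propyne now stand between N7 and C1 in one chain. The product, `[H]/N=C(/C)[NH:7]/[CH:12]=[C:3](/C)[CH:1]=O`, is a single molecule of nine heavy atoms. It holds something that neither partner held: a carbon-carbon double bond with a nitrogen on one end and a formyl group on the other, and the methyl group from propyne sits on the same carbon as the formyl group. The alkyne is gone. The carbon-nitrogen double bond and the methyl group beside it come through unchanged, and N7 keeps its hydrogen. The reacting atoms N7, C1, C3 and C12 form a ring of four atoms at the transition state, and the four bonds that change are the edges of that ring.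

The second reaction starts from one molecule, `C=[C:9]([CH:11]=O)/[C:2](O)=[CH:6]\O`, built from five carbons and three oxygens. C9 carries a methylene end through a double bond, a formyl group with its carbon C11, and C2. C2 and C6 are joined by a double bond, and each bears one hydroxyl group, which makes this unit an enediol; C6 also has a hydrogen. Reading across the arrow again, C9-C11 breaks, and the formyl group leaves C9. C6-C11 forms, and the formyl group now stands on C6. C2-C9 rises to a double bond, and C2-C6 drops to a single bond. The hydroxyl groups stay on C2 and C6, and no atom enters or leaves. The product, `C=[C:9]=[C:2](O)[C@H:6](O)[CH:11]=O`, is an isomer of the reactant. It contains an allene: the methylene carbon, C9 and C2 stand in a row joined by two double bonds, and C9 carries no substituent at all. C6 has changed from a doubly bonded carbon to a saturated carbon bearing a hydrogen, a hydroxyl group, the formyl group and C2. It is a stereocentre in the product as drawn, and the reactant has none. The reacting atoms C2, C6, C9 and C11 form a ring of four atoms at the transition state, and here too the four bonds that change are its edges.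

Read side by side, the drawings share a motif. In each reaction a formyl carbon exchanges one neighbour for another, its hydrogen and its oxygen are carried along, and a formyl group stands in the product. In each product a new carbon-carbon double bond appears. The drawings part in other respects. The insertion makes two new bonds and cuts one, while the shift makes one and cuts one. The bond cut is a carbon-nitrogen bond in the first reaction and a carbon-carbon bond in the second. The ring of reacting atoms has one nitrogen and three carbons in the first reaction and four carbons in the second. Nitrogen appears in the first reaction alone, and the second holds carbon, oxygen and hydrogen. A triple bond is consumed in the first reaction, whereas the second reaction creates a pair of adjacent double bonds.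

Counting what enters, two molecules go into the first reaction, one into the second reaction; in neither is a hydrogen among the atoms whose bonds form or break.

All barriers here stand at ωB97M-V/def2-TZVP on geometries from B3LYP-D3(BJ)/def2-SVP in the gas phase; the first reaction's barriers are counted from the separated molecules, the second's from the minimum at the reactant end of the path. Zero-point and thermal terms come from a frequency calculation at B3LYP-D3(BJ)/def2-SVP, at 298.15 K.

The barrier of the first reaction, kind by kind, in kcal/mol: 56.2 (electronic energy), 56.5 (with zero-point energy), 55.9 (enthalpy), 67.4 (free energy, harmonic, 1 atm), 66.1 (free energy, low modes after Grimme, 1 M).

From electronic energy to free energy, the second reaction's barrier in kcal/mol reads 71.0 (electronic energy), 68.2 (zero-point energy added), 68.5 (enthalpy), 68.1 (free energy, harmonic, 1 atm), 68.0 (free energy, low modes after Grimme, 1 M).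

From 1 atm to 1 M: the first reaction's free-energy barrier, in which two molecules become one saddle point, falls by 1.9 kcal/mol at 298.15 K (RT ln 24.46); the second reaction's, in which one species goes in, stays as it is. What is left of the last step once the standard state is set aside, about +0.5 in the first reaction and about -0.2 kcal/mol in the second, is the low modes' treatment after Grimme.

For the propyne insertion and the formyl shift, the second reaction's barrier is the higher in both: by 14.8 kcal/mol in electronic energy and by 1.9 kcal/mol in free energy (low modes after Grimme, 1 M), a gap narrower by 12.9 kcal/mol. The insertion joins two molecules through two new bonds, and the shift rearranges one molecule through one new bond. Counted as the first reaction's barrier less the second's, the gap goes from -14.8 kcal/mol in electronic energy to -1.9 kcal/mol in free energy (low modes after Grimme, 1 M); of this change by +12.9 kcal/mol, zero-point energy gives +3.1, the step to enthalpy -0.9, the step to free energy +11.9 and the last step -1.2 kcal/mol. The largest of the four parts is that of the step to free energy; the parts of the step to free energy and of the last step have opposite signs.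

Two molecules enter on one side and one on the other, and going from enthalpy to free energy (harmonic, 1 atm) moves the first reaction's barrier by +11.5 and the second reaction's by -0.4 kcal/mol: the first reaction's step is the higher by 11.9 kcal/mol. At the saddle point of the insertion, the formylated compound and propyne are one structure. Of the first reaction's step of +11.5 kcal/mol from enthalpy to free energy (harmonic, 1 atm), translation gives +10.7, rotation +4.7, the vibrations -3.9 kcal/mol. The enediol is one molecule at the start and still one structure at its saddle point. The second reaction: translation 0.0, rotation 0.0, vibrations -0.4 kcal/mol: together the step of -0.4 kcal/mol from enthalpy to free energy (harmonic, 1 atm). Across the two reactions as drawn, of the two steps from enthalpy to free energy, the motion of whole molecules (translation and rotation) gives +15.4 in the first reaction and 0.0 kcal/mol in the second reaction: in the first reaction the vibrations give back a part of what the lost motion costs. For the insertion and the shift as a pair, the step from enthalpy to free energy is the higher for the reaction from two molecules, as in 100 of 100 pairs of this kind. At the saddle point the two partners are one structure: what were free motions of two whole molecules are vibrations of one; that costs entropy, and so free energy at 298.15 K. Back at the ring of four atoms that each reaction passes through, zero-point energy shifts the second reaction's barrier by -2.8 and the first reaction's by +0.3 kcal/mol; 3.1 kcal/mol lies between the two steps, and the lower one is the second reaction's.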